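`c1cc(ccc1)C#Cc1sc2[CH2:2][N:3]([CH2:5]Cc2n1)[C:4]([CH2:6][CH3:7])=[O:1]`

The part that moves is the propanoyl group on the ring nitrogen N3, which turns about the bond C4-N3 in `c1cc(ccc1)C#Cc1sc2[CH2:2][N:3]([CH2:5]Cc2n1)[C:4]([CH2:6][CH3:7])=[O:1]`. No bond forms or breaks: this is a turn around the carbon-nitrogen bond of a tertiary amide. The nitrogen N3 belongs to a saturated ring fused to a thiazole, and the thiazole carries a phenylethynyl group on its far side, away from the turning bond. Behind both energies and geometries stands OrbMol v2, a neural network potential. The carbonyl carbon C4 bears the oxygen O1 and the ethyl arm, in which C6 is bonded to C4 and C7 ends the chain. Besides C4, the nitrogen N3 holds the ring methylene carbons C2 and C5. C2 is bonded directly to the thiazole, while C5 reaches the thiazole through a further methylene carbon. The flanks of the amide differ by that ring path alone.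

The drawing leaves several questions open. Which ring carbon keeps O1 company at each end of the turn? Does the bond C4-N3 stretch on the way up, and does N3 stay planar or fold? Does the carbonyl bond respond? Does the ethyl arm ride along unchanged? Do the two ends differ in energy? Only one of the two paths over the top was computed.

The torsions about the turning bond come first. The torsion angle O1-C4-N3-C5 is about 0° at the outset, 60° at the top and about -170° at the finish. The torsion O1-C4-N3-C2 reads -63° at the top, against about 180° at the outset and about -10° at the finish. The side of O1 is held by C5 at the outset and by C2 at the finish. At the top C5 and C2 straddle the carbonyl plane and lean toward O1.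

The atoms at the turning bond answer the next questions. C4-N3 stands at 1.45 Å at the top, against 1.37 Å at the outset and 1.37 Å at the finish. The angle sum at N3 reads about 330° at the top, against 360° at the outset and 358° at the finish. C4-O1 moves from 1.22 Å through 1.20 Å at the top to 1.22 Å.

The ethyl arm takes part as well. A turn about C6-C4 comes with the motion, and the torsion angle C7-C6-C4-O1 is about 5° at the outset, 1° at the top and about -95° at the finish.

The energies complete the walk. Gas-phase electronic energy is meant, measured from the starting form. The turn carries a 14.2 kcal/mol barrier. A single initial conformer underlies the barrier. The end minus the start comes to 0.4 kcal/mol, and the two count as level. The potential approximates ωB97M-V with def2-TZVPD.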